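`[H]/[N:1]=[C:3](/C)C=C.[H]/N=[C:8](\C)[NH2:5]`

Bonds to make and break here, by label: C8-C3, N5-N1, C8-N5 and C3-N1, in this reaction: `[H]/[N:1]=[C:3](/C)C=C.[H]/N=[C:8](\C)[NH2:5]>>[H]/N=[C:8](\C)[C:3](C)(C=C)[NH:1][NH2:5]`. A class here gathers steps in which the same bonds change; in this step a carbon-carbon bond forms, a nitrogen-nitrogen bond forms, a carbon-nitrogen bond breaks and a carbon-nitrogen double bond becomes a single bond; its fellow members are steps that start from two molecules, from a public data set, recomputed here. Of a structure only the changing bonds, and which of them have an atom in common, decide on membership; 10 non-hydrogen atoms is the largest member's size. One partner is an imine: N1 carries one hydrogen and is double-bonded to C3, and C3 bears a methyl group and a vinyl group. The other partner is acetamidine: C8 bears a methyl group, an imine nitrogen with its hydrogen, and the amino nitrogen N5 with two hydrogens. In the same step, C8-N5 breaks and N5-N1 forms, which moves the amino nitrogen from carbon onto the imine nitrogen of the partner. C8-C3 forms as well, joining the two carbon skeletons, and C3-N1 drops to a single bond. At the saddle point, C8, C3, N1 and N5 form a ring of four atoms. In the product, C3 is a saturated carbon bearing the methyl group, the vinyl group, N1 and C8. N1 and N5 now make a hydrazine unit, N1 with one hydrogen and N5 with two, and C8 bears C3 in place of N5. Counted from the separated molecules: electronic energies, gas phase, geometries from B3LYP-D3(BJ)/def2-SVP throughout. The barrier of this step: 87.0 kcal/mol at B3LYP/def2-SVP; 79.3 kcal/mol at B3LYP-D3(BJ)/def2-SVP; the move, -7.7 kcal/mol. In its class, 44 steps computed alike, the same change comes to -6.6 kcal/mol in the median and to between -7.7 kcal/mol and -5.5 kcal/mol in eight of ten: this step lies at the lower edge of that span. For a next step computed alike expect the barrier at B3LYP-D3(BJ)/def2-SVP within 1.1 kcal/mol of its barrier at B3LYP/def2-SVP plus the class's median: it held in eight of ten or more of these steps. With nothing added this step's barriers at B3LYP/def2-SVP and at B3LYP-D3(BJ)/def2-SVP lie 7.7 kcal/mol apart; adding the median gives 80.4 kcal/mol and leaves 1.1 kcal/mol: within the allowance. This step is itself among the 44 steps counted.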